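`C[Si](C)(C)O/[CH:9]=[CH:2]\[O:4][CH2:7]/[CH:1]=[CH:6]/C`

A: The ring to watch has six atoms: C9, C2, O4, C7, C1 and C6. The reaction as drawn is `C[Si](C)(C)O/[CH:9]=[CH:2]\[O:4][CH2:7]/[CH:1]=[CH:6]/C>>C[Si](C)(C)O[C@@H:9]([C@H:6](C)[CH:1]=[CH2:7])[CH:2]=[O:4]`.

B: Walk me round it. Which atom carries what?

A: C9 bears the silyl ether oxygen with its three methyl groups, and a double bond joins it to C2. C2 is bonded to O4, O4 to the methylene carbon C7, C7 to C1, and C1 holds a double bond to C6, the carbon with the methyl group.

B: Is the ring there in the reactant as drawn?

A: The reactant is an open chain. C9 and C6 are its two ends, and they stand unbonded, so the ring closes through the new bond C9-C6.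

B: What else has to happen in that chain?

A: O4-C7 breaks. C2-O4 rises to a double bond and C7-C1 rises to a double bond, while C9-C2 drops to a single bond and C1-C6 drops to a single bond. In the product as drawn, C2 is an aldehyde carbon, C7 a terminal methylene end, and C9 and C6 are neighbouring stereocentres. The trimethylsilyl group stays on the oxygen at C9, and the methyl group stays on C6.

A: As drawn, from left to right, this step is a Claisen-type [3,3]-sigmatropic rearrangement of an allyl vinyl or allyl aryl ether, sulfide or amine.

B: Which level are we on, and what counts as a bond order?

A: Here the level is B3LYP-D3(BJ)/def2-SVP in the gas phase, energies are told in electronic energy and a barrier is measured from the minimum at the reactant end of the path, save where something else is named. The transition state computed for this step is a boat. Bond orders are Wiberg bond orders in the IAO basis. Now the pair C9-C6 and O4-C7: 1% into the stretch of the path in which the bonds change, the electronic energy at B3LYP-D3(BJ)/def2-SVP in the gas phase stands at 10.2 kcal/mol above the minimum at the reactant end of the path; C9-C6 is 2.83 Å long (bond order 0.02), O4-C7 is 1.55 Å long (0.83).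

B: Where does the transition state lie?

A: 38% of the stretch of the path in which the bonds change lies before the transition state. The saddle point stands at a barrier of 22.7 kcal/mol at B3LYP-D3(BJ)/def2-SVP in the gas phase, in electronic energy, above the minimum at the reactant end of the path. Beside it stands a barrier of 31.5 kcal/mol at ωB97M-V/def2-TZVP//B3LYP-D3(BJ)/def2-SVP in the gas phase, in electronic energy, above the minimum at the reactant end of the path.

B: How far have the two bonds come there?

A: At the transition state the two forming and breaking bonds stand, on average, at 44% of their change in bond order; under 40% counts as early and over 60% as late, so it is central; the per cent of the stretch measures something else, the place on the way.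

B: Which of the two has come further at that point?

A: At the transition state, C9-C6 is less advanced than O4-C7.

B: Do C9-C6 and O4-C7 change together or one after the other?

A: Along the path C9-C6 lags behind O4-C7. Each bond has its own mark: O4-C7 reaches half of its change at 27% of the stretch of the path in which the bonds change, and C9-C6 reaches half of its change at 65% of that stretch.

B: What do C9-C6 and O4-C7 look like further on?

A: 73% into the stretch of the path in which the bonds change, the electronic energy at B3LYP-D3(BJ)/def2-SVP in the gas phase stands at 14.5 kcal/mol above the minimum at the reactant end of the path; C9-C6 is 2.11 Å long (bond order 0.56), O4-C7 is 2.53 Å long (0.05). From the point at 73% of that stretch the energy has 30.1 kcal/mol yet to fall to the minimum at the product end of the path. The step has a reaction energy of -15.6 kcal/mol at B3LYP-D3(BJ)/def2-SVP in the gas phase, in electronic energy, between the minima at the two ends of the path.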